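`N#C[C:4]#[N+:1][O-:9].CO/[CH:7]=[CH:6]\C`

Five atoms make up the ring in which the bonds change: C4, N1 and O9 from one molecule, C6 and C7 from the other. The three-atom unit belongs to the nitrile oxide `N#C[C:4]#[N+:1][O-:9]`. In this linear chain, C4 is triple-bonded to N1 and N1 is singly bonded to O9, with a formal positive charge on N1 and a formal negative charge on O9. The only substituent on this unit is a cyano group, attached to C4. The two-atom unit is the double bond of the enol ether `C/[CH:6]=[CH:7]\OC`, drawn with (Z) geometry. C7 carries a methoxy group and one hydrogen, and C6 carries a methyl group and one hydrogen. In labelled form, the reaction is `N#C[C:4]#[N+:1][O-:9].CO/[CH:7]=[CH:6]\C>>CO[C@@H:7]1[C:4](C#N)=[N:1][O:9][C@@H:6]1C`. The two ends of the three-atom unit attach to the two carbons of the double bond in one step: two bonds form, C4-C7 and O9-C6. In the same step, C4-N1 drops to a double bond and C7-C6 drops to a single bond. N1 and O9 are joined by a single line in both drawings, and no bond breaks as drawn. The product, `CO[C@@H:7]1[C:4](C#N)=[N:1][O:9][C@@H:6]1C`, is a neutral isoxazoline, a five-membered ring with no formal charges. Read around the ring, the sequence is C4, N1, O9, C6, C7, and C7 closes back onto C4. The cyano group remains on C4, which is now the carbon of the ring's carbon-nitrogen double bond. The methoxy group remains on C7, the ring atom next to C4. The methyl group remains on C6, the ring carbon attached to O9. Each of C6 and C7 keeps its hydrogen and is drawn as a stereocentre in the product. A card of this reaction's class is counted over 43 reactions that we have computed ourselves, each with a path that joins its two ends; each is, as drawn, a 1,3-dipolar cycloaddition of a nitrile oxide to an alkene; all of them pair a nitrile oxide with a (Z)-1,2-disubstituted alkene, and vary in the group on the nitrile oxide's carbon and in the (Z) group across the double bond from the methyl group. Energies are electronic energies at ωB97M-V/def2-TZVP//B3LYP-D3(BJ)/def2-SVP in the gas phase; a barrier counts from the separated molecules. From 7.0 kcal/mol to 14.9 kcal/mol run the middle eight tenths of the card's barriers; the median of all is 10.3 kcal/mol. Tried on its own members, each left out in turn, the median of the others misses the calculated barrier by 2.7 kcal/mol on the mean; 37% of these estimates lie within two kcal/mol. This reaction's own estimate, made without it, is 10.2 kcal/mol. Its calculated barrier is 14.1 kcal/mol. Against the card's middle eight tenths this barrier lies inside the span. The estimate missed by 3.9 kcal/mol, too low; that is larger than the card's mean error of 2.7 kcal/mol. At the saddle point, for C4-C7 the card's middle eight tenths run from 2.18 Å to 2.34 Å, the card's estimate is 2.24 Å, the calculated length 2.31 Å; for O9-C6 the card's middle eight tenths run from 2.32 Å to 2.65 Å, the card's estimate is 2.48 Å, the calculated length 2.32 Å. The saddle point is early, judged by how far the bond changes have come.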